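`CC(=O)/[C:8](=[CH:4]/[CH:5]=[CH2:1])[CH:7]=[CH2:9]>>CC(=O)[C:8]1=[CH:7][CH2:9][CH2:1][CH:5]=[CH:4]1`

`N#Cc1cccc(/[C:8](=[CH:4]/[CH:5]=[CH2:1])[CH:7]=[CH2:9])c1>>N#Cc1cccc([C:8]2=[CH:7][CH2:9][CH2:1][CH:5]=[CH:4]2)c1`

Read from left to right, both reactions drawn here are of one class: each is a 6 pi electrocyclic ring closure.

One thing differs between the two drawings: the group on C8. The acetyl member carries an acetyl group there, bonded through its carbonyl carbon; the 3-cyanophenyl member carries a benzene ring bonded to C8, with a cyano group at the ring's meta position. The rest is the same in both: an open chain of six carbons, C1, C5, C4, C8, C7, C9, with double bonds C1-C5, C4-C8 and C7-C9, and with C5 and C7 drawn on the same side of C4-C8. C1 and C9 are the two methylene ends of the chain. C1-C9 forms, and this is the one new bond. No bond breaks. In the same step C1-C5, C4-C8 and C7-C9 each drop to a single bond, while C5-C4 and C8-C7 each rise to a double bond. The changed group stands on C8, an atom that gains no new partner: C8 lies two bonds from C9 and three from C1. Each product is a six-membered ring, a cyclohexadiene with ring double bonds C5-C4 and C8-C7 and with C1 and C9 as its two methylene carbons; the group stays on C8, an inner carbon of the diene.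

A gap is called only where it is larger than 1.0 kcal/mol; both members' barriers are counted from the reactant at its lowest located minimum; no structure is optimised anew in the solvent model: the geometries are the gas-phase ones; electronic energy and the level B3LYP-D3(BJ)/def2-SVP apply to every barrier here.

In the gas phase one finds a barrier of 23.7 kcal/mol for the acetyl member and of 26.6 kcal/mol for the 3-cyanophenyl member; between the two lies a gap of 2.9 kcal/mol, the acetyl member being the lower.

In a conductor-like polarizable continuum model of toluene the calculation gives 23.6 kcal/mol for the acetyl member and 26.6 kcal/mol for the 3-cyanophenyl member; the gap is 3.0 kcal/mol, and the lower barrier is the acetyl member's.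

Between the gas phase and the conductor-like model of toluene the two barriers move by -0.1 kcal/mol (the acetyl member) and 0.0 kcal/mol (the 3-cyanophenyl member); with its sign, as the 3-cyanophenyl member's barrier less the acetyl member's, the gap reads +2.9 kcal/mol and then +3.0 kcal/mol: a move of 0.1 kcal/mol.

For the 108 pairs counted in this class, which 88 reactions make up, a gap moves by 0.1 kcal/mol in the median where a barrier moves by 0.1 kcal/mol (sizes alone), and by 0.3 kcal/mol or less in eight pairs of ten; of the 74 pairs whose gap is called in the gas phase, the order in the conductor-like model of toluene is the same in 70, the reverse in none and too close to call in 4; this pair is one of those counted.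

Turning to a further pair of the class, what the gap is in the gas phase serves as the estimate in the conductor-like model of toluene, and eight of ten stay within 0.3 kcal/mol of that; a single barrier moves no further here than a gap: 0.1 kcal/mol in the median against 0.1 kcal/mol; the 0.3 kcal/mol comes from the spread of the gaps' moves and says nothing of the error of the continuum model.

With 0.1 kcal/mol, the move of this pair's gap lies within the allowance of 0.3 kcal/mol; and the order stands: the lower barrier is the acetyl member's in the gas phase and in the conductor-like model of toluene.

How often such an estimate holds was counted on some computed cases of the class; for further cases it may hold less often.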